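`Fc1cccc([C@@H:9]([CH2:3][CH:5]=[CH2:4])[CH:7]=[CH2:6])c1`

Notes to self on one rearrangement. The ring of atoms in which the bonds change runs C9, C3, C5, C4, C6, C7 and back to C9. In the reactant `Fc1cccc([C@@H:9]([CH2:3][CH:5]=[CH2:4])[CH:7]=[CH2:6])c1` this is still an open chain. C9 carries the fluorophenyl group and two arms. One arm is the allyl group, made of C3, C5 and C4. The other is the vinyl group, made of C7 and C6. The two terminal methylene carbons, C4 and C6, are the free ends of the chain.

Reading the drawn structures through to the product `Fc1cccc(/[CH:9]=[CH:7]/[CH2:6][CH2:4][CH:5]=[CH2:3])c1`: C4-C6 forms and C3-C9 breaks. C5-C3 rises to a double bond, and so does C9-C7. C4-C5 drops to a single bond, and so does C7-C6. In the product the C9-C7 double bond stands directly next to the fluorophenyl ring, and C9 is no longer a stereocentre. At the saddle point the reacting atoms form a ring of six atoms, and the optimised structure has the boat shape.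

Bookkeeping before any energy: the level is B3LYP-D3(BJ)/def2-SVP in the gas phase and the energies are given in electronic energy, unless something else is named; a barrier is counted from the reactant at its lowest located minimum. The saddle point and the minima on both sides were optimised there, and all other levels are single points on those structures.

Questions I want answered. How high is the barrier at the geometry's own level? What does each of the other levels give for it? What for the reaction energy? By how much, and in which direction, does each level differ from the geometry's own?

Barriers first. In the calculation, keeping the structures of the saddle point and of the minima on both sides as B3LYP-D3(BJ)/def2-SVP gave them, the barrier in electronic energy above the reactant at its lowest located minimum in the gas phase is 34.3 kcal/mol at B3LYP-D3(BJ)/def2-SVP, 36.5 kcal/mol at B3LYP/def2-SVP, 41.4 kcal/mol at M06-2X/6-31G(d), 37.9 kcal/mol at PBE0-D3(BJ)/def2-SVP, 43.9 kcal/mol at ωB97M-V/def2-TZVP and 43.5 kcal/mol at ωB97X-D/def2-TZVP.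

Now the reaction energies, same order of levels. The geometry's own level yields a -5.7 kcal/mol reaction energy in electronic energy between the separate, relaxed molecules of the two sides at B3LYP-D3(BJ)/def2-SVP in the gas phase. With the dispersion term left out, the result is a -7.8 kcal/mol reaction energy in electronic energy between the separate, relaxed molecules of the two sides at B3LYP/def2-SVP//B3LYP-D3(BJ)/def2-SVP in the gas phase. Next stands a -4.9 kcal/mol reaction energy in electronic energy between the separate, relaxed molecules of the two sides at M06-2X/6-31G(d)//B3LYP-D3(BJ)/def2-SVP in the gas phase. Then there is a -5.7 kcal/mol reaction energy in electronic energy between the separate, relaxed molecules of the two sides at PBE0-D3(BJ)/def2-SVP//B3LYP-D3(BJ)/def2-SVP in the gas phase. The two remaining single points come out as a -3.3 kcal/mol reaction energy in electronic energy between the separate, relaxed molecules of the two sides at ωB97M-V/def2-TZVP//B3LYP-D3(BJ)/def2-SVP in the gas phase and a -4.0 kcal/mol reaction energy in electronic energy between the separate, relaxed molecules of the two sides at ωB97X-D/def2-TZVP//B3LYP-D3(BJ)/def2-SVP in the gas phase.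

Now the shifts of the barrier against the geometry's own level. For the dispersion term: at B3LYP-D3(BJ)/def2-SVP, in electronic energy, the D3(BJ) dispersion term lowers the barrier, counted from the reactant at its lowest located minimum, by 2.2 kcal/mol. Going on through the levels, set against B3LYP-D3(BJ)/def2-SVP, M06-2X/6-31G(d)//B3LYP-D3(BJ)/def2-SVP raises the barrier, counted from the reactant at its lowest located minimum, by 7.0 kcal/mol, both in electronic energy in the gas phase. After that, set against B3LYP-D3(BJ)/def2-SVP, PBE0-D3(BJ)/def2-SVP//B3LYP-D3(BJ)/def2-SVP raises the barrier, counted from the reactant at its lowest located minimum, by 3.6 kcal/mol, both in electronic energy in the gas phase. Then, set against B3LYP-D3(BJ)/def2-SVP, ωB97M-V/def2-TZVP//B3LYP-D3(BJ)/def2-SVP raises the barrier, counted from the reactant at its lowest located minimum, by 9.6 kcal/mol, both in electronic energy in the gas phase. To close the set, set against B3LYP-D3(BJ)/def2-SVP, ωB97X-D/def2-TZVP//B3LYP-D3(BJ)/def2-SVP raises the barrier, counted from the reactant at its lowest located minimum, by 9.2 kcal/mol, both in electronic energy in the gas phase.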